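`N#Cc1cccc(/[C:9](=[CH:6]/[CH:8]=[CH2:5])[CH:7]=[CH2:3])c1`

How far does the barrier of this ring closure move when we trade the 3-cyanophenyl group on C9 for a carbamoyl group? Let us put the first case on the board: `N#Cc1cccc(/[C:9](=[CH:6]/[CH:8]=[CH2:5])[CH:7]=[CH2:3])c1>>N#Cc1cccc([C:9]2=[CH:7][CH2:3][CH2:5][CH:8]=[CH:6]2)c1`. The open chain `C=C/C=C(\C=C)c1cccc(C#N)c1` carries three carbon-carbon double bonds, and its partner `C=C/C=C(\C=C)C(N)=O` carries the same three. Each closes up, to `N#Cc1cccc(C2=CCCC=C2)c1` and `NC(=O)C1=CCCC=C1`, and each product has a new six-membered ring.

Let us walk around that ring. The new bond is C5-C3, between the two methylene ends. C8-C6 rises to a double bond, and C9-C7 does too. C5-C8, C6-C9 and C7-C3 each drop to a single bond.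

Now the group we changed. It stands on C9, an atom inside the reacting chain. C9 keeps its three neighbours throughout, and two of the bonds that change order meet there. Counting along the chain, C9 stands two bonds from C3 and three bonds from C5.

That leaves us with three questions. Does a change on C9 reach the barrier? Does it reach the two methylene ends, where the ring closes? And does it reach the energy of the whole step?

We take the barrier first. Unless something else is named, an energy here is an electronic energy at ωB97M-V/def2-TZVP on geometries from B3LYP-D3(BJ)/def2-SVP in the gas phase, and a barrier is counted from the reactant at its lowest located minimum. For our pair, going from the 3-cyanophenyl member to the carbamoyl member lowers the barrier in electronic energy above the reactant at its lowest located minimum at ωB97M-V/def2-TZVP//B3LYP-D3(BJ)/def2-SVP in the gas phase by 1.2 kcal/mol, from 29.2 kcal/mol to 28.0 kcal/mol.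

Next we look at the saddle point of each member. By bond order is meant the Wiberg bond order in the IAO basis, by charge the IAO charge, at B3LYP-D3(BJ)/def2-SVP. As for its place along the path, the transition state is central in both members.

The new bond joins C5 and C3. What charge do these two atoms carry in each member? The two members are about the same in the charge on C5 and the charge on C3, all at the transition state.

Where does the step end? In the calculation, the reaction energy in electronic energy between the separate, relaxed molecules of the two sides at ωB97M-V/def2-TZVP//B3LYP-D3(BJ)/def2-SVP in the gas phase for the 3-cyanophenyl member, -21.0 kcal/mol, and that for the carbamoyl member, -22.0 kcal/mol, are about the same.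

Finally, we go back to the barrier and put the two members side by side once again: the barrier in electronic energy above the reactant at its lowest located minimum at B3LYP-D3(BJ)/def2-SVP in the gas phase for the 3-cyanophenyl member, 26.6 kcal/mol, and that for the carbamoyl member, 25.8 kcal/mol, are about the same.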